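`C/[N+:6]([O-:4])=[CH:1]/c1cccc(C(F)(F)F)c1.FC(F)(F)[C:5]#[CH:2]`

Note to self, for when I come back to this one. C1 carries a hydrogen and a phenyl ring with a trifluoromethyl group in the meta position, and it is double-bonded to N6. N6 carries a methyl group and O4, with a formal plus on N6 and a formal minus on O4. In the other molecule, C5 carries a trifluoromethyl group, C2 carries a hydrogen, and a triple bond joins the two carbons.

The step as drawn: `C/[N+:6]([O-:4])=[CH:1]/c1cccc(C(F)(F)F)c1.FC(F)(F)[C:5]#[CH:2]>>C[N:6]1[O:4][CH:2]=[C:5](C(F)(F)F)[C@H:1]1c1cccc(C(F)(F)F)c1`.

The step drawn here, read from left to right, is a 1,3-dipolar cycloaddition of a nitrone to an alkyne.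

Reading across, C1-C5 forms and O4-C2 forms. C1-N6 drops to a single bond, and C5-C2 is drawn triple on the left and double on the right. The drawn product has a ring of five atoms: N6, O4, C2, C5 and C1. At the saddle point the reacting atoms form a ring of five atoms.

The saddle point and the minima on both sides were optimised at B3LYP-D3(BJ)/def2-SVP in the gas phase, and every other level in these notes is a single point on those geometries. So what do I want to pin down? How high is the barrier at the level of the geometry, what figure does each other level give, and how far does each stand from the first one? What happens to the reaction energy from level to level?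

The setting, unless another is named: electronic energy, B3LYP-D3(BJ)/def2-SVP, the gas phase, with a barrier measured from the separated molecules.

The starting figure for this saddle point is a barrier of 5.1 kcal/mol in electronic energy above the separated molecules at B3LYP-D3(BJ)/def2-SVP in the gas phase. With the basis set kept and the dispersion term switched off, the calculation on those geometries has a barrier of 13.7 kcal/mol in electronic energy above the separated molecules at B3LYP/def2-SVP//B3LYP-D3(BJ)/def2-SVP in the gas phase. With the dispersion term back on and another basis set, the same geometries carry a barrier of 4.7 kcal/mol in electronic energy above the separated molecules at B3LYP-D3(BJ)/6-31G(d)//B3LYP-D3(BJ)/def2-SVP in the gas phase. The remaining basis set brings a barrier of 10.7 kcal/mol in electronic energy above the separated molecules at B3LYP-D3(BJ)/def2-TZVP//B3LYP-D3(BJ)/def2-SVP in the gas phase.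

Now the reaction energies, taking the levels in the same order. Going from the two molecules to the ring, the level of the geometry has a reaction energy that comes to -52.9 kcal/mol in electronic energy between the separate, relaxed molecules of the two sides at B3LYP-D3(BJ)/def2-SVP in the gas phase. Switching off the dispersion term brings a reaction energy that comes to -45.3 kcal/mol in electronic energy between the separate, relaxed molecules of the two sides at B3LYP/def2-SVP//B3LYP-D3(BJ)/def2-SVP in the gas phase. The next basis set has a reaction energy that comes to -53.7 kcal/mol in electronic energy between the separate, relaxed molecules of the two sides at B3LYP-D3(BJ)/6-31G(d)//B3LYP-D3(BJ)/def2-SVP in the gas phase. The remaining one has a reaction energy that comes to -44.5 kcal/mol in electronic energy between the separate, relaxed molecules of the two sides at B3LYP-D3(BJ)/def2-TZVP//B3LYP-D3(BJ)/def2-SVP in the gas phase.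

Back to the barrier, and to how far each level stands from the level of the geometry. For the dispersion term, at B3LYP-D3(BJ)/def2-SVP, in electronic energy, the D3(BJ) dispersion term lowers the barrier, counted from the separated molecules, by 8.6 kcal/mol. On to the basis sets: set against B3LYP-D3(BJ)/def2-SVP, B3LYP-D3(BJ)/6-31G(d)//B3LYP-D3(BJ)/def2-SVP moves the barrier, counted from the separated molecules, by 0.4 kcal/mol: the two values count as about the same; both barriers are in electronic energy in the gas phase. For the remaining basis set, set against B3LYP-D3(BJ)/def2-SVP, B3LYP-D3(BJ)/def2-TZVP//B3LYP-D3(BJ)/def2-SVP raises the barrier, counted from the separated molecules, by 5.6 kcal/mol; both barriers are in electronic energy in the gas phase.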